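How high is the barrier of this step, and what do we mean by "the barrier" when one saddle point can carry several numbers?

Look first at what sits on the reacting atoms in `F[C:3]([CH2:4][C@@H:6](c1ccccc1)[CH:5]=[CH2:1])=[CH2:9]>>F[C:3](=[CH2:4])[CH2:9][CH2:1]/[CH:5]=[CH:6]\c1ccccc1`. C6 carries the phenyl ring and is bonded both to C4 and to the vinyl group of C5 and C1. C4 is a methylene link to C3, and C3 carries the fluorine and a double bond to the methylene end C9.

The step drawn here, read from left to right, is a Cope rearrangement.

Reading across the arrow, C1-C9 forms and C6-C4 breaks. C1-C5 drops to a single bond, and so does C3-C9. C5-C6 rises to a double bond, and so does C4-C3. At the saddle point the reacting atoms form a ring of six atoms, in a chair.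

The forecaster reasoned that the phenyl group on C6 should lower the barrier because it would stabilise the partial radical character at that carbon. It thought the fluorine on C3 would be nearly neutral or slightly retarding. The forecaster expected a product below the reactant because the new double bond would be internal and conjugated with the phenyl ring. It reasoned that the cis double bond would give back a little of that gain.

Now we need a first number, and a convention to go with it. Unless something else is named, barriers are counted from the reactant at its lowest located minimum and given in electronic energy, in the gas phase, at ωB97M-V/def2-TZVP//B3LYP-D3(BJ)/def2-SVP. On that footing the calculation gives a barrier of 41.9 kcal/mol in electronic energy above the reactant at its lowest located minimum at ωB97M-V/def2-TZVP//B3LYP-D3(BJ)/def2-SVP in the gas phase. The blind forecast of 30.0 kcal/mol for the barrier in electronic energy above the reactant at its lowest located minimum at ωB97M-V/def2-TZVP//B3LYP-D3(BJ)/def2-SVP in the gas phase lies 11.9 kcal/mol under the calculated value.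

Keep the same saddle point and change the kind of energy. The first stop is a barrier of 40.9 kcal/mol in electronic energy with zero-point energy above the reactant at its lowest located minimum at ωB97M-V/def2-TZVP//B3LYP-D3(BJ)/def2-SVP in the gas phase. The enthalpy of activation is the heat content of the saddle point minus that of the reactant, with zero-point and thermal energy included. Here we reach a barrier of 40.4 kcal/mol in enthalpy above the reactant at its lowest located minimum at ωB97M-V/def2-TZVP//B3LYP-D3(BJ)/def2-SVP in the gas phase. Free energy comes next, with a barrier of 41.7 kcal/mol in free energy (low modes after Grimme, 1 atm) above the reactant at its lowest located minimum at ωB97M-V/def2-TZVP//B3LYP-D3(BJ)/def2-SVP in the gas phase.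

Now hold the geometries and change the level. With the saddle point and the minima on both sides kept as optimised at B3LYP-D3(BJ)/def2-SVP, the barrier in electronic energy above the reactant at its lowest located minimum in the gas phase comes to 34.6 kcal/mol at B3LYP-D3(BJ)/def2-SVP, 39.6 kcal/mol at M06-2X/6-31G(d), 39.7 kcal/mol at M06-2X/def2-TZVP, 41.8 kcal/mol at ωB97X-D/6-311+G(d,p) and 41.9 kcal/mol at ωB97M-V/def2-TZVP. Set against the geometry's own level, from B3LYP-D3(BJ)/def2-SVP to ωB97X-D/6-311+G(d,p)//B3LYP-D3(BJ)/def2-SVP the barrier, counted from the reactant at its lowest located minimum, rises by 7.2 kcal/mol; both barriers are in electronic energy in the gas phase.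

A continuum solvent model comes last. The barrier, counted from the reactant at its lowest located minimum, falls by 1.1 kcal/mol on the way from the gas phase into the SMD (solvation model based on density) continuum model of acetonitrile, at B3LYP-D3(BJ)/def2-SVP, in electronic energy.

That leaves where the step leads. The path ends with a reaction energy that comes to -4.5 kcal/mol in electronic energy between the minima at the two ends of the path at ωB97M-V/def2-TZVP//B3LYP-D3(BJ)/def2-SVP in the gas phase. The step also carries a reaction energy that comes to -1.1 kcal/mol in electronic energy between the reactant and the product, each at its lowest located minimum at ωB97M-V/def2-TZVP//B3LYP-D3(BJ)/def2-SVP in the gas phase. The blind forecast of -9.0 kcal/mol for the reaction energy in electronic energy between the reactant and the product, each at its lowest located minimum at ωB97M-V/def2-TZVP//B3LYP-D3(BJ)/def2-SVP in the gas phase lies 7.9 kcal/mol under the calculated value.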